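In the reaction `N[C:6](N)=[N:5]/[C:3](O)=[CH:4]/O>>N[C:6]1(N)[N:5]=[C:3](O)[C@H:4]1O`, two amino groups sit on C6, a hydroxyl group on C3, and a hydroxyl group and one hydrogen on C4. A carbon-carbon bond forms, a carbon-nitrogen single bond becomes a double bond, a carbon-carbon double bond becomes a single bond and a carbon-nitrogen double bond becomes a single bond: this pattern the step shares with the other members of its class, steps that start from one molecule, all from a public data set, all recomputed alike. Of a structure only the changing bonds, and which of them have an atom in common, decide on membership; 10 non-hydrogen atoms is the largest member's size. The reactant is an open chain whose backbone runs C6, N5, C3, C4. Its guanidine unit has C6 as the central carbon, with a double bond to N5, and it is attached through N5 to C3. N5 bears no hydrogen, its two neighbours being C6 and C3. C3 and C4 share a carbon-carbon double bond, and with their two hydroxyl groups they make up an enediol unit. The two ends of the backbone, C6 and C4, are the atoms that link up: C6-C4 forms, and it is the one new bond of the step. No bond breaks. C3-C4 drops to a single bond, C6-N5 drops to a single bond, and C3-N5 rises to a double bond. At the saddle point the reacting atoms form a ring of four atoms. The product is a four-membered ring in which C6 has four single bonds, to its two amino groups, N5 and C4. C4, a stereocentre, has four single bonds too, and C3, with its hydroxyl group, is the doubly bonded ring carbon. Electronic energies in the gas phase, barriers from the minimum at the reactant end of the path; both levels on geometries from B3LYP-D3(BJ)/def2-SVP. From B3LYP-D3(BJ)/def2-SVP to ωB97M-V/def2-TZVP this step's barrier goes from 40.8 kcal/mol to 39.2 kcal/mol: by -1.6 kcal/mol. In its class, 289 steps computed alike, the same change comes to -0.8 kcal/mol in the median and to between -3.4 kcal/mol and +0.7 kcal/mol in eight of ten: this step lies inside that span. Here the allowance outweighs the class's median move, -0.8 kcal/mol; for a next step of this class computed alike, add the class's median to its barrier at B3LYP-D3(BJ)/def2-SVP and allow 2.6 kcal/mol either way for the barrier at ωB97M-V/def2-TZVP: in the class itself that held for eight of ten or more of the steps. If nothing is added, this step's barrier at B3LYP-D3(BJ)/def2-SVP is 1.6 kcal/mol off the one at ωB97M-V/def2-TZVP; with the median added the sum reads 40.0 kcal/mol and misses by 0.8 kcal/mol: within the allowance. The 289 steps counted include this step.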